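The question is how the ring in `FC(F)(F)[C:7]1=[N:9][C@@H:8](c2ccccc2Cl)[CH2:5]1>>FC(F)(F)[C:7](/[N:9]=[CH:8]/c1ccccc1Cl)=[CH2:5]` opens, how high the barrier stands and where the transition state lies.

One bond has to break, C5-C8, and none forms as drawn. Beside that break, C7-N9 drops to a single bond, C5-C7 rises to a double bond, and N9-C8 rises to a double bond. The reactant holds a ring of four atoms. Going round it, C5 is bonded to C7, C7 to N9, N9 to C8 and C8 back to C5. C5 is a methylene carbon, C7 carries the trifluoromethyl group, and C8 carries one hydrogen and a phenyl ring with a chlorine on the carbon next to the point of attachment. C8 is a stereocentre in the reactant. In the product the atoms form an open chain: C5 is a terminal methylene on C7, C7 keeps the trifluoromethyl group, N9 links C7 to C8, and C8 keeps its hydrogen and its chlorophenyl group. As drawn, from left to right, this step is a four-electron ring opening of a 1-azetine.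

The structures leave open how much energy the break of the ring costs on the way, where along the path the saddle point stands, and how the two ends of the path compare. For the numbers, what follows is electronic energy at B3LYP-D3(BJ)/def2-SVP in the gas phase wherever nothing else is named, with each barrier counted from the minimum at the reactant end of the path. For the bonds, by bond order is meant the Wiberg bond order in the IAO basis, by charge the IAO charge.

The bond to look at is C5-C8, the one that has to break. 1% into the stretch of the path in which the bonds change, the electronic energy at B3LYP-D3(BJ)/def2-SVP in the gas phase stands at 10.6 kcal/mol above the minimum at the reactant end of the path; C5-C8 is 1.71 Å long (bond order 0.92).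

Where does the transition state lie? The transition state lies at 39% of the stretch of the path in which the bonds change. What do C5 and C8 show at that point? 39% into the stretch of the path in which the bonds change, the electronic energy at B3LYP-D3(BJ)/def2-SVP in the gas phase stands at 27.4 kcal/mol above the minimum at the reactant end of the path; C5-C8 is 2.10 Å long (bond order 0.56). How high does the barrier come out? The calculation gives a 27.4 kcal/mol barrier in electronic energy above the minimum at the reactant end of the path at B3LYP-D3(BJ)/def2-SVP in the gas phase. Beside it stands a 31.7 kcal/mol barrier in electronic energy above the minimum at the reactant end of the path at ωB97M-V/def2-TZVP//B3LYP-D3(BJ)/def2-SVP in the gas phase. How far has the bond change come there? Judged by how far the bond change has come at the transition state, 45% (under 40% early, over 60% late), the transition state is central; the per cent of the stretch says where it lies on the way, which is another measure. At what point of the stretch does the change in C5-C8 reach its midpoint? C5-C8 is half changed at 42% of the stretch of the path in which the bonds change. The path runs in one stage.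

Then C5-C8 comes up once more. 76% into the stretch of the path in which the bonds change, the electronic energy at B3LYP-D3(BJ)/def2-SVP in the gas phase stands at 13.8 kcal/mol above the minimum at the reactant end of the path; C5-C8 is 2.41 Å long (bond order 0.17). At 76% of that stretch the path is not yet at its end: the energy there lies 25.7 kcal/mol above the minimum at the product end of the path. The step has a reaction energy in electronic energy between the minima at the two ends of the path at B3LYP-D3(BJ)/def2-SVP in the gas phase that comes to -11.9 kcal/mol.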